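On seeing `C[C-:3]=[N+:4]=[C:2](N)[CH:7](C)[CH2:5]C` beside `C/[CH:7]=[C:2](N)\[N:4]=[C:3](\C)[CH2:5]C`, the forecaster thought of an alkyl group wandering from one carbon to another. The drawn structures say as much: C5, the methylene carbon of the ethyl group, is bonded to C7 in the reactant and to C3 in the product. C5-C7 breaks and C5-C3 forms. C3 carries the formal negative charge in the reactant and N4 the positive one, while the product is drawn free of formal charges.

What would such a shift cost? The forecaster reasoned that a saturated migrating carbon has no pi system of its own to help it across. It reasoned that C5 would have to be partly bonded to both C7 and C3 at once, and that both partial bonds should be long. To the forecaster the overlap with both ends would be poor, so the migration was expected to be costly in itself.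

What would ease it? The forecaster argued that a charge-separated reactant going to a neutral, conjugated product should release much energy. It reasoned that this driving force and a nucleophilic C3 would bring the barrier down from the usual cost of an alkyl shift.

Where would the saddle point lie? The forecaster concluded that a strongly energy-releasing step should have an early transition state, that C5-C7 would be stretched only somewhat there, and that C5-C3 would still be long.

Now to the optimised saddle point, beginning with its geometry. On the side of the new bond the structure has C5-C3 measuring 2.31 Å at the transition state, against C5-C3 measuring 1.52 Å at the product end of the path. The blind forecast of 2.30 Å for C5-C3 at the transition state came out 0.01 Å too short, which counts as a hit.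

The old bond comes next. The reactant shows C5-C7 measuring 1.53 Å at the reactant end of the path, and the saddle point shows C5-C7 measuring 2.12 Å at the transition state. For this distance, the forecast of 2.02 Å for C5-C7 came out 0.10 Å too short, which counts as a hit.

How is the motion over the top shared out? The saddle point has a single imaginary frequency of 586i cm-1. Within that mode, of the stretching of the two forming and breaking bonds in the imaginary mode, C5-C7 makes up 68%, and of the stretching of the two forming and breaking bonds in the imaginary mode, C5-C3 makes up 32%.

How far have the bonds come? A word on the measures: the bond orders are of Wiberg's kind, in the IAO basis and the charges are IAO charges, at B3LYP-D3(BJ)/def2-SVP. By these measures C5-C3 stands at 39% of its change in bond order at the transition state, and C5-C7 stands at 52% of its change in bond order. On average the two forming and breaking bonds stand at 46% of their change in bond order, and the calculation assigns a synchronicity of 0.87 at the transition state. As to shape, the path runs in one stage. On the place of the saddle point along the path, the blind forecast that the transition state would be early does not hold: the saddle point is central.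

How high is the climb, and what comes back? For the energies, the level is ωB97M-V/def2-TZVP//B3LYP-D3(BJ)/def2-SVP in the gas phase and the energies are given in electronic energy, unless something else is named; a barrier is counted from the minimum at the reactant end of the path. The step ends with a -31.9 kcal/mol reaction energy in electronic energy between the minima at the two ends of the path at ωB97M-V/def2-TZVP//B3LYP-D3(BJ)/def2-SVP in the gas phase. The way there leads over a barrier in electronic energy above the minimum at the reactant end of the path at ωB97M-V/def2-TZVP//B3LYP-D3(BJ)/def2-SVP in the gas phase that comes to 59.4 kcal/mol. The blind forecast of 32.0 kcal/mol for the barrier in electronic energy above the minimum at the reactant end of the path at ωB97M-V/def2-TZVP//B3LYP-D3(BJ)/def2-SVP in the gas phase came out 27.4 kcal/mol too low.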